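`Cl[C:5]#[N+:7][N-:8]c1ccccc1.c1cc([C:6]#[CH:2])co1>>Cl[c:5]1[n:7][n:8](-c2ccccc2)[c:6](-c2ccoc2)[cH:2]1`

`Cl[C:5]#[N+:7][N-:8]c1ccccc1.Fc1c(F)c(F)c([C:6]#[CH:2])c(F)c1F>>Fc1c(F)c(F)c(-[c:6]2[n:8](-c3ccccc3)[n:7][c:5](Cl)[cH:2]2)c(F)c1F`

The two reactions shown share their class: either one, taken from left to right as drawn, is a 1,3-dipolar cycloaddition of a nitrile imine to an alkyne.

The 3-furyl member and the pentafluorophenyl member differ in one group, the group on C6. In the 3-furyl member this is the 3-furyl group; in the pentafluorophenyl member it is the pentafluorophenyl group. The left-hand side of each reaction holds two molecules. One is the nitrile imine, with chlorine on C5, a phenyl group on N8, a formal positive charge on N7 and a formal negative charge on N8. The other is the alkyne, with hydrogen on C2 and the varied group on C6. The right-hand side of each reaction holds one uncharged molecule, built around a five-membered ring of C5, N7, N8, C6 and C2. In both members the right-hand side has two bonds that the left-hand side has not: C5-C2 and N8-C6. C5-N7 and C2-C6 are drawn as triple bonds on the left-hand side and as ring bonds on the right-hand side, and the formal charges on N7 and N8 are gone. The varied group stands directly on an atom whose bonds change. On the left-hand side it is bound to the alkyne carbon C6; on the right-hand side it is bound to the ring carbon C6, which is now joined to N8 and C2.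

Only the medium changes; the reaction energies stay electronic and at B3LYP-D3(BJ)/def2-SVP; the same structures, those optimised in the gas phase, are used in both media; either member's reaction energy is a difference between the separate, relaxed molecules of the two sides: right-hand side less left-hand side; lower means further towards the negative; at 1.0 kcal/mol or less apart, two reaction energies are too close to call. The reaction energies in the gas phase are -111.6 kcal/mol (the 3-furyl member) and -112.4 kcal/mol (the pentafluorophenyl member), 0.8 kcal/mol from each other: no lower member is named. In a conductor-like polarizable continuum model of acetonitrile the reaction energy of the 3-furyl member is -110.7 kcal/mol and that of the pentafluorophenyl member -111.9 kcal/mol; the two differ by 1.2 kcal/mol, with the pentafluorophenyl member the lower. The pentafluorophenyl member's reaction energy less the 3-furyl member's equals the energy of an exchange on paper, in which the pentafluorophenyl member's reaction runs forwards and the 3-furyl member's backwards. The 3-furyl member's reaction energy shifts by +0.9 kcal/mol between the gas phase and the conductor-like model of acetonitrile; the pentafluorophenyl member's shifts by +0.5 kcal/mol: the difference goes from -0.8 kcal/mol to -1.2 kcal/mol, a change of 0.4 kcal/mol. For this class the count runs over 114 pairs, which draw on 136 reactions: by size, reaction energies shift by 1.3 kcal/mol in the median and differences change by 0.6 kcal/mol; eight in ten differences change by no more than 1.2 kcal/mol; 87 pairs can be ranked in the gas phase, and in the conductor-like model of acetonitrile the ranking is unchanged in 80, reversed in none and lost, as too close, in 7; this pair was itself counted. In the case of one more pair from this class, the difference in the conductor-like model of acetonitrile can be put equal to the one in the gas phase, a rule that is off by 1.2 kcal/mol or less eight times out of ten; of the 87 ranked pairs the ranking survives in 80; single reaction energies are shifted at least twice as much, 1.3 kcal/mol against 0.6 kcal/mol in the median; agreement between the two settings is counted; the accuracy of the continuum model is a separate matter. For this pair the rule is off by 0.4 kcal/mol, a miss within the 1.2 kcal/mol that covers eight pairs in ten; in the gas phase no lower member can be named, while in the conductor-like model of acetonitrile the pentafluorophenyl member lies lower.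

How often such an estimate holds was counted on some computed cases of the class; for further cases it may hold less often.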